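The forecaster pictured `CC(C=O)C(C)(O)O` as a molecule that should come apart through a cyclic hydrogen transfer. The drawn structures allow that reading: in `C[C:3](O)([OH:1])[CH:8](C)[CH:7]=[O:6]>>C[C:3](O)=[O:1].C/[CH:8]=[CH:7]/[OH:6]` the hydroxyl hydrogen H1 sits on O1, O1 is bonded to C3, C3 to C8, C8 to C7, and C7 carries the aldehyde oxygen O6. These six atoms can close a ring. Within it O1-H1 breaks, O6-H1 forms and C3-C8 breaks, and the fragments are `CC(=O)O` and `C/C=C/O`.

The forecaster reasoned that the second hydroxyl group on C3 would be the key feature, since it would turn C3 into a carboxyl carbon and stabilize the incipient carbonyl group. It thought that the methyl group on C8 would slightly stabilize the developing double bond. The aldehyde oxygen O6 was expected to accept the hydrogen well. The forecaster argued that these features should bring the barrier below that of a generic fragmentation of this type, which it held to be demanding in the gas phase. For the geometry, the forecaster expected the carbon-carbon bond to be considerably stretched but still some way from broken. The hydrogen was expected to lie roughly midway between the two oxygens. The forecaster judged that bond breaking and bond forming would both be about equally advanced, and that the saddle point should therefore be called central.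

The calculation locates a transition state in which the reacting atoms form the ring of six, and along the path the bonds change in one stage. The geometry at the saddle point has O6-H1 at 1.24 Å and O1-H1 at 1.16 Å and C3-C8 at 2.17 Å at the transition state. For reference, the starting minimum has a C3-C8 distance of 1.55 Å at the reactant end of the path and an O1-H1 distance of 0.98 Å. The extent of bond change needs a definition: the bond orders are of Wiberg's kind, in the IAO basis and the charges are IAO charges, at B3LYP-D3(BJ)/def2-SVP. On that scale O6-H1 has covered 44% of the way to its product bond order at the transition state, and O1-H1 has covered 44% of the way to its product bond order. For the carbon-carbon bond, C3-C8 has covered 61% of the way to its product bond order. Over the whole set, on average the three forming and breaking bonds stand at 50% of their change in bond order. The charges give C8 with a charge of -0.16 e at the reactant end of the path and C8 with a charge of -0.26 e at the transition state.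

The energies need a convention as well: barriers are counted from the minimum at the reactant end of the path; unless something else is named they are given in electronic energy, in the gas phase, at ωB97M-V/def2-TZVP//B3LYP-D3(BJ)/def2-SVP. The calculation gives a barrier of 35.2 kcal/mol in electronic energy above the minimum at the reactant end of the path at ωB97M-V/def2-TZVP//B3LYP-D3(BJ)/def2-SVP in the gas phase. The choice of functional matters to the figure: on this one geometry the barrier in electronic energy above the minimum at the reactant end of the path in the gas phase comes to 28.8 kcal/mol at B3LYP-D3(BJ)/def2-SVP, 33.5 kcal/mol at M06-2X/def2-TZVP and 35.2 kcal/mol at ωB97M-V/def2-TZVP. Across the step the calculation gives a reaction energy of 7.5 kcal/mol in electronic energy between the minima at the two ends of the path at ωB97M-V/def2-TZVP//B3LYP-D3(BJ)/def2-SVP in the gas phase.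

The guesses can now be taken one at a time. On the height of the barrier, the blind forecast of 36.0 kcal/mol for the barrier in electronic energy above the minimum at the reactant end of the path at ωB97M-V/def2-TZVP//B3LYP-D3(BJ)/def2-SVP in the gas phase came out 0.8 kcal/mol too high, which counts as a hit. On the transferred hydrogen, the blind forecast of 1.25 Å for O6-H1 at the transition state came out 0.01 Å too long, which counts as a hit. On the carbon-carbon bond, the forecast of 2.08 Å for C3-C8 came out 0.09 Å too short, which counts as a hit. On the character of the saddle point, the blind forecast that the transition state would be central holds: the saddle point is central.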